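`C1O[CH2:1][CH:9]1[CH2:8][OH:6]`

How far apart do the two energies of one barrier lie for this step, in which direction, and what margin do I keep for a further step of its class?

The ring of four reacting atoms at the saddle point, made up of C1, C8, O6 and C9, belongs to this reaction: `C1O[CH2:1][CH:9]1[CH2:8][OH:6]>>C1O[CH2:1][CH2:8][C@H:9]1[OH:6]`. The steps of one class all share one pattern of changing bonds between the same elements; in this step a carbon-carbon bond forms, a carbon-oxygen bond forms, a carbon-carbon bond breaks and a carbon-oxygen bond breaks; the members are steps that start from one molecule, taken from two public data sets and computed anew. Of a structure only the changing bonds, and which of them have an atom in common, decide on membership; 10 non-hydrogen atoms is the largest member's size.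

Let us take the drawing atom by atom. The reactant is an oxetane, a four-membered ring of one oxygen and three carbons. In that ring, C1 is a methylene carbon bonded to the ring oxygen and to C9. C9 is the methine carbon, and its other ring neighbour is an unlabelled methylene carbon, which is also bonded to the ring oxygen. Outside the ring, C9 carries a hydroxymethyl group, made up of the methylene carbon C8 and the hydroxyl oxygen O6.

Now the bonds between those atoms. Among the carbons, C9-C1 breaks and C8-C1 forms. At the hydroxyl oxygen, O6-C8 breaks and O6-C9 forms.

The product is a tetrahydrofuran: its five-membered ring is new, with C8 as the added member between C1 and C9. C9 now bears the hydroxyl oxygen O6 and one hydrogen, and it is drawn with a defined configuration.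

One level throughout, B3LYP-D3(BJ)/def2-SVP, geometries and harmonic frequencies included; 298.15 K, an ideal gas at 1 atm; in this class one molecule passes through the saddle point; each barrier is taken from the minimum at the reactant end of the path. From electronic to Gibbs free energy a barrier adds three changes: zero-point energy, thermal enthalpy, and entropy times minus the temperature. This step's barrier is 96.5 kcal/mol in electronic energy and 92.7 kcal/mol in free energy: a correction of -3.8 kcal/mol. Counted over 92 of the class's steps, the correction has a median of -4.9 kcal/mol; the middle four fifths reach from -6.5 kcal/mol to -2.4 kcal/mol; the step told here lies inside that range. With 4.9 kcal/mol taken off, the electronic barrier met the barrier in free energy within 2.5 kcal/mol in at least four of five counted steps; the same serves for a further step of the class. For this step the median correction gives 91.6 kcal/mol, the computed barrier 92.7 kcal/mol: a gap of 1.1 kcal/mol, inside the margin.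

How often such an estimate holds was counted on some computed cases of the class; for further cases it may hold less often.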